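An amino group and a methyl group sit on one reacting carbon, and a hydroperoxy group sits on its neighbour, in this step: `C[CH:9](N)[C:4](OO)=[CH2:1]>>C[C@:9]1(N)[CH2:1][C@H:4]1OO`. In this step, as in every member of its class, a carbon-carbon bond forms, a carbon-hydrogen bond forms, a carbon-hydrogen bond breaks and a carbon-carbon double bond becomes a single bond; the members are steps that start from one molecule, all from a public data set and recomputed here. The class takes in which changing bonds share an atom and leaves out all else in a structure; in size the members go up to 9 non-hydrogen atoms.

The reactant, `[CH2:1]=[C:4](OO)[CH:9](C)N`, is a small open chain of four carbons with a carbon-carbon double bond at one end. The carbon with the amino and methyl groups is C9, which also carries the hydrogen H9, and the drawing marks no configuration there. C9 is bonded to C4, the inner end of the double bond and the carbon with the hydroperoxy group. That group has two oxygens in a row, with a hydrogen on the outer one. C1 is the methylene end of the double bond.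

The hydrogen H9 moves from C9 to C4: C9-H9 breaks and C4-H9 forms. In the same step C9-C1 forms, and C4-C1 drops to a single bond. At the saddle point the reacting atoms H9, C4, C1 and C9 form a ring of four atoms.

The product, `C[C@:9]1(N)[CH2:1][C@H:4]1OO`, is a cyclopropane, with a new ring of three carbons. In it C9 bears the amino and methyl groups and no hydrogen, C4 bears the hydroperoxy group and the former H9, and C1 is a ring methylene. The drawing gives C9 and C4 each a set configuration.

Electronic energies in the gas phase, barriers from the minimum at the reactant end of the path; both levels on geometries from B3LYP-D3(BJ)/def2-SVP. The barrier of this step: 59.1 kcal/mol at M06-2X/def2-TZVP; 58.9 kcal/mol at ωB97M-V/def2-TZVP; the move, -0.2 kcal/mol. In its class, 53 steps computed alike, the same change comes to -0.5 kcal/mol in the median and to between -2.0 kcal/mol and +0.8 kcal/mol in eight of ten: this step lies inside that span. In the median the class hardly moves, by -0.5 kcal/mol: what matters is the allowance; for a next step of this class computed alike, add the class's median to its barrier at M06-2X/def2-TZVP and allow 1.5 kcal/mol either way for the barrier at ωB97M-V/def2-TZVP: eight of ten or more of the counted steps lay inside. This step's own barriers, 59.1 kcal/mol at M06-2X/def2-TZVP and 58.9 kcal/mol at ωB97M-V/def2-TZVP, differ by 0.2 kcal/mol; with the median added the sum reads 58.6 kcal/mol and misses by 0.3 kcal/mol: within the allowance; here the barrier at M06-2X/def2-TZVP taken as it is lies nearer than the sum. This step is one of the 53 steps counted.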